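Student: How close can somebody come to this transition state from the drawings alone, and where does the calculation put it?

The forecaster could see the two structures, the list of bonds that change, and the method that was going to be applied. It saw no energy, no distance and no bond order. So let us start where it started, with the drawings.

The reactant is `C=[C:9](C/[C:4](N)=[CH:6]\N)[C:1](C)=O`. C9 is an alkene carbon that carries the acetyl group through C1, and a methylene group links C9 to C4. C4 bears an amino group and is doubly bonded to C6, which bears the second amino group. The product is `C=[C:9]1C[C:4]1(N)[CH:6](N)[C:1](C)=O`. Here C4, C9 and the methylene carbon make a three-membered ring, and the acetyl group sits on C6. Reading one drawing against the other, C1-C9 breaks, C1-C6 forms, C4-C9 forms, and C4-C6 drops to a single bond.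

Now the reasoning from the structures. The forecaster reasoned that C6 would be the attacking carbon and that C1 would take up that attack. It reasoned that C4 would then turn into a cationic carbon next to nitrogen, and that C9 would be released with anionic character. The forecaster pictured C9 closing onto C4 only once that had happened. The new bond at the acetyl carbon should therefore be the tighter of the two contacts at the saddle point, and the ring bond was expected to be the wider one. The forecaster argued that the product would give up the conjugation of both reactant halves for a small ring, so that the step should cost energy. The saddle point should then lie toward the product side. The forecaster thought that lost conjugation, the ring being built and separated charge would all add to the barrier.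

Let us now go through the calculation, geometry to begin with. The reacting atoms form a ring of four atoms at the saddle point, and the optimised structure has a single imaginary frequency of 529i cm-1. For the acetyl carbon's new contact it finds C1-C6 at 1.59 Å at the transition state, to be set beside C1-C6 at 1.54 Å at the product end of the path. The blind forecast of 2.05 Å for C1-C6 at the transition state came out 0.46 Å too long. The ring-closing contact is C4-C9 at 1.94 Å, and the path ends with C4-C9 at 1.47 Å at the product end of the path. On that distance, the blind forecast of 2.25 Å for C4-C9 at the transition state came out 0.31 Å too long. The bond being given up shows C1-C9 at 2.00 Å, starting from C1-C9 at 1.50 Å at the reactant end of the path.

How far has each bond come? A word on the quantities is needed here: charges are IAO charges and bond orders are Wiberg bond orders in the IAO basis, at B3LYP-D3(BJ)/def2-SVP. By that count, C1-C6 stands at 91% of its change in bond order at the transition state, while C4-C9 stands at 34% of its change in bond order. For the bond that breaks, C1-C9 stands at 56% of its change in bond order. As for the sequence, along the path C4-C9 lags behind C1-C6, and along the path the bonds change in one stage. Over all of them, the three forming and breaking bonds have made 60% of their change in bond order on average at the transition state. Where that places the saddle point on the path: the blind forecast that the transition state would be late holds: this is a late transition state.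

What moves in the imaginary mode is a separate question. There, of the stretching of the three forming and breaking bonds in the imaginary mode, C1-C9 makes up 70%, and of the stretching of the three forming and breaking bonds in the imaginary mode, C1-C6 makes up 3%.

The energies remain, and they need a convention: unless something else is named, an energy here is an electronic energy at ωB97M-V/def2-TZVP on geometries from B3LYP-D3(BJ)/def2-SVP in the gas phase, and a barrier is counted from the minimum at the reactant end of the path. The two ends of the path differ by a reaction energy in electronic energy between the minima at the two ends of the path at ωB97M-V/def2-TZVP//B3LYP-D3(BJ)/def2-SVP in the gas phase that comes to 21.4 kcal/mol. The climb to the saddle point is a 63.8 kcal/mol barrier in electronic energy above the minimum at the reactant end of the path at ωB97M-V/def2-TZVP//B3LYP-D3(BJ)/def2-SVP in the gas phase. Against this number, the blind forecast of 38.0 kcal/mol for the barrier in electronic energy above the minimum at the reactant end of the path at ωB97M-V/def2-TZVP//B3LYP-D3(BJ)/def2-SVP in the gas phase came out 25.8 kcal/mol too low.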